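How far along its path does the saddle point of this step lie, and where does that stand among steps of its kind: `c1cc(C2CCC2)cc([C:1]2=[CH:2][C:10](=[O:5])[C:4](=[O:7])[O:6]2)c1>>c1cc(C2CCC2)cc([C:1]([CH:2]=[C:10]=[O:5])=[O:6])c1.[C-:4]#[O+:7]`?

Let us begin with the bonds. Two bonds have to break, O6-C4 and C4-C10, and no bond forms between atoms that were apart. That leaves `O=C1C=C(c2cccc(C3CCC3)c2)OC1=O` on one side of the arrow and `O=C=CC(=O)c1cccc(C2CCC2)c1` with `[C-]#[O+]` on the other. As drawn, from left to right, this step is a loss of carbon monoxide from a furan-2,3-dione to an alpha-oxoketene.

Take the reactant slowly. It is a five-membered ring of four carbons and one oxygen. Go round it from the ring oxygen, O6. O6 is joined to C1 and to C4. C1 is joined to C2 by a double bond, and C2 carries one hydrogen. C2 is joined to C10, which carries O5 as a ketone oxygen. C10 is joined to C4, which carries O7 as a carbonyl oxygen and is joined back to O6. So the two carbonyl carbons, C10 and C4, are directly bonded, and C4 stands between C10 and the ring oxygen.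

Now see what leaves. Both ring bonds of C4, O6-C4 and C4-C10, break, and C4 departs with O7 as carbon monoxide. C4-O7 rises to a triple bond. The atoms that remain form an open chain, and its bonds are redrawn. O6-C1 rises to a double bond, and O6 becomes the ketone oxygen at C1. C2-C1 drops to a single bond. C10-C2 rises to a double bond, and O5 is drawn doubly bonded to C10 on both sides of the arrow. The drawing puts all of this in the same step.

Last, the groups at these atoms. C10 and C4 carry nothing besides their oxygens and their ring partners. C2 has its one hydrogen on both sides of the arrow. C1 bears a benzene ring, and that ring carries a cyclobutyl group meta to C1. This aryl group stays on C1 on both sides of the arrow.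

A bond's progress is the share made of its change in Wiberg bond order from end to end of the path; the energies, electronic, in the gas phase, at B3LYP-D3(BJ)/def2-SVP, count from the minimum at the reactant end of the path. 28.7 kcal/mol is the barrier, +19.6 kcal/mol the reaction energy. The saddle point in numbers: O6-C4 2.07 Å (bond order 0.25) and C4-C10 2.09 Å (bond order 0.35). There the two breaking bonds have come 68% of their way on the mean; in its class, 294 steps computed alike, the median is 68% and eight of ten lie between 66% and 73%: this step lies inside that span. Of these steps the half with a reaction energy of +19.0 kcal/mol or under has its saddle points at a median of 67%, the other half at 72%: in this class the bonds have come less far at the saddle points of the less uphill steps; this step is of the more uphill half. Beside two other classes computed alike, from the most downhill on, each with its median reaction energy and the median of how far the bonds have come at its saddle points: a 1,3-dipolar cycloaddition of an azomethine imine to an alkyne, 57 steps: -58.7 kcal/mol, 24%; a four-centre beta-elimination of a 2-substituted ethylsilane, 33 steps: -6.3 kcal/mol, 54%; this step's class, 294 steps: +19.0 kcal/mol, 68%. In 80 of every 100 steps of this step's class the bond that stands in O6-C4's place is further along at the saddle point than the one in C4-C10's, in 0 the other way round; in 20 the two are level or no call can be made; in this step O6-C4 is the further along. On a next step of this step's class allow for 5 points to either side of the class's median: eight of ten or more of its steps lie within that; less far the less uphill that next step is.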